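Let us put the step on the board: `CN1[CH2:4][C:1](c2cc(F)cc(F)c2)=[C:2](C)[CH2:6]1>>Cn1[cH:4][c:1](-c2cc(F)cc(F)c2)[c:2](C)[cH:6]1.[H][H]`. The step drawn here, read from left to right, is a loss of dihydrogen from a five-membered ring (a 1,4-elimination across the ring).

The forecaster thought that one hydrogen on each ring methylene would be pulled toward the other, with both carbon-hydrogen bonds breaking in the same transition state. Let us read what the drawing gives us before we follow that thought further. The ring holds the nitrogen, C4, C1, C2 and C6. C4 and C6 flank the nitrogen, and C1 and C2 share the double bond between them. C1 carries the difluorophenyl group, C2 carries a methyl group, and the nitrogen carries a methyl group of its own. H4 sits on C4 and H6 sits on C6. The bonds that break are C6-H6 and H4-C4, and the bond that forms is H4-H6. The ring that remains is a pyrrole carrying the same three groups.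

The forecaster reasoned that two strong carbon-hydrogen bonds would have to loosen before the hydrogen-hydrogen bond and the new ring system were well developed. At the transition state both carbon-hydrogen bonds should be well stretched. The forming H4-H6 should still be longer than its final value, and it should already be largely formed. The forecaster concluded that the transition state would be central, because bond breaking and bond making should have reached a comparable stage. The forecaster argued that the barrier would be set by that loosening of the two carbon-hydrogen bonds. It reasoned that the gain of the ring pi system would drive the step, and that the aryl group on C1 would lend the transition state some stabilization through conjugation. It guessed a figure for the barrier somewhat below that of an all-carbon diene analogue.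

Now we turn to the calculation, and we take the geometry at the top of the path. The calculation finds a single imaginary frequency of 1628i cm-1, and the path has a single stage. Of the stretching of the three forming and breaking bonds in the imaginary mode, H4-H6 makes up 58%.

Let us take the carbon-hydrogen bond at C6. The path opens with C6-H6 measuring 1.12 Å at the reactant end of the path, and the optimised structure of the transition state has C6-H6 measuring 1.52 Å at the transition state. The forecast of 1.40 Å for C6-H6 is 0.12 Å shorter than the calculated value. On the C4 side of the ring, H4-C4 at the transition state, 1.49 Å, and C6-H6, 1.52 Å, are about the same. Now the pair of hydrogens, the bond that this step is building. Between them the transition state shows H4-H6 measuring 1.11 Å at the transition state. The forecast of 1.05 Å for H4-H6 is 0.06 Å shorter than the calculated value and counts as a hit. Where the path ends, we find H4-H6 measuring 0.76 Å at the product end of the path.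

How far has each bond come at the transition state? The bond orders are of Wiberg's kind, in the IAO basis and the charges are IAO charges, at B3LYP-D3(BJ)/def2-SVP. The three bonds on the board stand with an H4-H6 bond order of 0.40 at the transition state, an H4-C4 bond order of 0.48 and a C6-H6 bond order of 0.47. In the ring we read a C4-C1 bond order of 1.17 and a C2-C6 bond order of 1.20, next to a C1-C2 bond order of 1.55. The hydrogens deserve a look as well. The path starts with H4 with a charge of 0.09 e at the reactant end of the path, and the transition state has H4 with a charge of -0.02 e at the transition state.

Now the progress of each bond. H4-H6 stands at 40% of its change in bond order. By this measure it falls short of the forecast that it would already be largely formed. H4-C4 stands at 47% of its change in bond order, and C6-H6 stands at 49% of its change in bond order. C6-H6 and H4-C4 are about equally far along at the transition state. On average the three forming and breaking bonds stand at 45% of their change in bond order at the transition state. Alongside these stands a synchronicity of 0.94 at the transition state. On the position of this structure along the path, the blind forecast that the transition state would be central holds: the transition state is central.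

That leaves the energetics of the step. Energies are given in free energy (harmonic, 1 atm) at ωB97X-D/def2-TZVP//B3LYP-D3(BJ)/def2-SVP in the gas phase, unless something else is named, and a barrier is counted from the reactant at its lowest located minimum. Between the two sides of the step stands a reaction energy in free energy (harmonic, 1 atm) between the separate, relaxed molecules of the two sides at ωB97X-D/def2-TZVP//B3LYP-D3(BJ)/def2-SVP in the gas phase that comes to -6.9 kcal/mol. For the climb itself, the calculation gives a barrier of 45.2 kcal/mol in free energy (harmonic, 1 atm) above the reactant at its lowest located minimum at ωB97X-D/def2-TZVP//B3LYP-D3(BJ)/def2-SVP in the gas phase. The blind forecast of 41.0 kcal/mol for the barrier in free energy (harmonic, 1 atm) above the reactant at its lowest located minimum at ωB97X-D/def2-TZVP//B3LYP-D3(BJ)/def2-SVP in the gas phase lies 4.2 kcal/mol under the calculated value.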